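The groups at the reacting atoms can be read straight off the drawing: `Fc1cc(F)cc([CH2:9][OH:7])c1.C/[CH:2]=[N:3]/C>>Fc1cc(F)cc([CH:9]=[O:7])c1.C[CH2:2][NH:3]C`. The step drawn here, read from left to right, is an uncatalysed transfer of two hydrogens from an alcohol to an imine.

On the left, C9 is a benzylic carbon. It carries the oxygen O7, the named hydrogen H9, one further hydrogen and a six-membered aromatic ring, and O7 carries H7. The ring bears two fluorines, each meta to the ring carbon attached to C9, so neither fluorine sits on a reacting atom. In the imine, C2 carries a methyl group and one hydrogen and is double-bonded to N3. N3 carries a methyl group and has no hydrogen. Both partners are neutral molecules, and the drawing shows nothing else taking part.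

Six bonds change in the drawing. On the carbon side, H9-C9 breaks and H9-C2 forms, which takes a hydrogen from one carbon to another. On the heteroatom side, O7-H7 breaks and H7-N3 forms, which takes the hydroxyl hydrogen from oxygen to nitrogen. Between the heavy atoms, C9-O7 rises to a double bond and C2-N3 drops to a single bond. The aromatic ring, its fluorines and the two methyl groups of the imine keep all their bonds.

The right side holds an aldehyde on the same difluorinated ring, with one hydrogen left on C9, and a secondary amine. In the amine, C2 now bears two hydrogens and N3 bears the former H7 between an ethyl group and a methyl group.

Counted from the separated molecules: electronic energies, gas phase, geometries from B3LYP-D3(BJ)/def2-SVP throughout. The barrier of this step: 16.0 kcal/mol at B3LYP-D3(BJ)/def2-SVP; 26.3 kcal/mol at ωB97M-V/def2-TZVP; the move, +10.3 kcal/mol. That move has a median of +10.6 kcal/mol in its class (50 steps computed alike) and runs from +10.3 kcal/mol to +12.3 kcal/mol in eight of ten: this step lies at the lower edge of that span. What to allow for on a next step of this class computed alike: 1.7 kcal/mol around the barrier at B3LYP-D3(BJ)/def2-SVP with the class's median added, as in eight of ten or more of these steps. On this step itself 16.0 kcal/mol with the median added gives 26.6 kcal/mol, 0.3 kcal/mol from the 26.3 kcal/mol at ωB97M-V/def2-TZVP: within that allowance; with nothing added the two barriers lie 10.3 kcal/mol apart; this step is one of the 50 steps counted.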